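I start with what the forecaster could see. It had the two structures, the list of bonds that change, the level and the medium. It had no energy, no length and no bond order from the calculation.

I look at the same structures. The reactant is `C[c:8]1[cH:2]o[c:7](O)[c:9]1C`, a five-membered ring with one oxygen. C7 and C2 are the two ring carbons next to that oxygen. C7 carries the hydroxyl group. C8 and C9 each carry a methyl group. The product is `C[C:8]1=[C:9](C)[C@:7]2(O)O[C@@H:2]21`. Here C7 and C2 are joined directly, so C7-C2 forms across the ring. That gives two small rings sharing one edge: a three-membered ring of C7, C2 and the oxygen, and a four-membered ring of C7, C9, C8 and C2. In the drawing of the product the one remaining double bond stands between C9 and C8.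

Now the forecaster's reasoning. The forecaster reasoned that the reactant would give up all the special stabilization of its cyclic pi system. It thought that the fused small rings of the product should be costly at both C7 and C2. The forecaster argued that a thermal closure of this kind would also be disfavoured by its orbitals. It judged that the hydroxyl group and the two methyl groups could offer only slight help. From all this a very costly step was expected. The forecaster assumed that the product would lie high above the reactant, and it concluded that the transition state should be late. It pictured a C7-C2 distance that would already approach a long single bond.

I turn to the calculation, geometry first. The saddle point has a single imaginary frequency of 515i cm-1. Its reacting atoms C2 and C7 make a ring of three atoms with the bridging oxygen. The calculation gives C7-C2 measuring 1.90 Å at the transition state, and the same bond ends as C7-C2 measuring 1.46 Å at the product end of the path. On the length at the saddle point: the blind forecast of 2.00 Å for C7-C2 at the transition state was 0.10 Å too long, which counts as a hit.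

Next I ask how far the bonding has come. A word on definitions: the bond orders are of Wiberg's kind, in the IAO basis and the charges are IAO charges, at B3LYP-D3(BJ)/def2-SVP. For the new bond the calculation gives a C7-C2 bond order of 0.46 at the transition state. Around the four-membered ring it gives a C7-C9 bond order of 0.95, a C9-C8 bond order of 1.74 and a C8-C2 bond order of 1.00. The charges at the two ends of the new bond come next. The calculation puts C7 with a charge of 0.36 e at the reactant end of the path and C7 with a charge of 0.51 e at the transition state. For the other end it gives C2 with a charge of -0.04 e at the reactant end of the path and C2 with a charge of -0.26 e at the transition state. As a share of the whole change, C7-C2 stands at 43% of its change in bond order. As for the course of the path, along the path the bonds change in one stage. On the position of the saddle point: the blind forecast that the transition state would be late does not hold: this is a central transition state.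

Now the energies. The convention: barriers are counted from the minimum at the reactant end of the path; unless something else is named they are given in electronic energy, in the gas phase, at ωB97M-V/def2-TZVP//B3LYP-D3(BJ)/def2-SVP. Between the two ends the calculation gives a 59.6 kcal/mol reaction energy in electronic energy between the minima at the two ends of the path at ωB97M-V/def2-TZVP//B3LYP-D3(BJ)/def2-SVP in the gas phase. For the climb to the saddle point it gives a barrier of 87.7 kcal/mol in electronic energy above the minimum at the reactant end of the path at ωB97M-V/def2-TZVP//B3LYP-D3(BJ)/def2-SVP in the gas phase. On the barrier: the blind forecast of 66.0 kcal/mol for the barrier in electronic energy above the minimum at the reactant end of the path at ωB97M-V/def2-TZVP//B3LYP-D3(BJ)/def2-SVP in the gas phase was 21.7 kcal/mol too low.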